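`[CH:1]#[N+:9][NH-:5].CC(C)O[CH:4]=[CH2:8]`

Read as drawn, the one substituent beyond hydrogen on the four atoms that take up new bonds is the isopropoxy group on C4, attached through its oxygen: `[CH:1]#[N+:9][NH-:5].CC(C)O[CH:4]=[CH2:8]>>CC(C)O[C@H:4]1[CH:1]=[N:9][NH:5][CH2:8]1`. The step drawn here, read from left to right, is a 1,3-dipolar cycloaddition of a nitrile imine to an alkene.

The three-atom partner, `[CH:1]#[N+:9][NH-:5]`, is a chain of C1, N9 and N5. C1 bears one hydrogen and is triply bonded to N9. N9 bears no hydrogen and carries a formal positive charge; it is singly bonded to N5, which bears one hydrogen and a formal negative charge. The two ends of this chain, C1 and N5, are the atoms that react with the alkene. The alkene, `CC(C)O[CH:4]=[CH2:8]`, is isopropyl vinyl ether. Its C4 bears one hydrogen and the ether oxygen, whose other bond runs to the central carbon of the isopropyl group, and C4 is doubly bonded to C8, a methylene end with two hydrogens.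

Two bonds form. C1-C4 joins the carbon end of the chain to the oxygen-bearing alkene carbon, and N5-C8 joins the nitrogen end of the chain to the methylene carbon. C4-C8 drops to a single bond, and C1-N9 drops to a double bond. The formal charges on N9 and N5 are gone from the structure as drawn. The product, `CC(C)O[C@H:4]1[CH:1]=[N:9][NH:5][CH2:8]1`, holds a new five-membered ring, with the isopropoxy group on the ring carbon C4, now a stereocentre as drawn, and a hydrogen still on N5.

The geometries come from B3LYP-D3(BJ)/def2-SVP; the barriers, electronic energies in the gas phase, count from the separated molecules. Between M06-2X/def2-TZVP and ωB97M-V/def2-TZVP this step's barrier moves by -1.3 kcal/mol: from 14.1 kcal/mol to 12.8 kcal/mol. Of its class 173 steps are computed alike: for them that move has a median of -1.2 kcal/mol, and eight of ten lie between -1.7 kcal/mol and -0.7 kcal/mol: this step lies inside that span. A next step of this class computed alike: its barrier at M06-2X/def2-TZVP plus the class's median, give or take 0.5 kcal/mol, is what to expect at ωB97M-V/def2-TZVP: it held in eight of ten or more of these steps. For this step the sum is 12.9 kcal/mol and the barrier at ωB97M-V/def2-TZVP 12.8 kcal/mol: 0.1 kcal/mol apart, within the allowance.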